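`C[N:8]=[N+:6]=[N-:3].CC(=O)OCC[C:9]#[CH:1]>>CC(=O)OCC[c:9]1[n:3][n:6][n:8](C)[cH:1]1`

`C=C[N:8]=[N+:6]=[N-:3].CC(=O)OCC[C:9]#[CH:1]>>C=C[n:8]1[n:6][n:3][c:9](CCOC(C)=O)[cH:1]1`

One class holds both reactions shown: taken from left to right as drawn, either one is a 1,3-dipolar cycloaddition of an azide to an alkyne.

The methyl member and the vinyl member start from the same alkyne: a four-carbon chain with the triple bond at its end, C1 carrying a hydrogen and C9 carrying the two-carbon link to an acetate ester. The other molecule on each left-hand side is an azide, a chain of three nitrogens, N8, N6 and N3, with N3 at the free end. Each right-hand side is a single molecule, a triazole, whose five-membered ring is made up of N8, N6, N3, C9 and C1. That ring has two bonds the left-hand side lacks: N8-C1 and N3-C9. No pair of atoms joined on the left-hand side comes apart. The change in the old bonds is one of bond order: C1-C9, a triple bond on the left, is an aromatic ring bond on the right, and N8-N6 and N6-N3, drawn double on the left, are aromatic ring bonds too. The formal charges on N6 and N3 are gone.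

The one group that changes is the one on N8: methyl in the methyl member, vinyl in the vinyl member. On each side it sits directly on N8, an atom whose bonds change. On the left-hand side, N8 is the azide nitrogen at the end away from N3; on the right-hand side, it is a ring nitrogen carrying the new bond N8-C1.

In the solvent model no structure is relaxed again: reactants and products stand as optimised in the gas phase; either member's reaction energy is a difference between the separate, relaxed molecules of the two sides: right-hand side less left-hand side; the level B3LYP-D3(BJ)/def2-SVP and electronic energy are common to the four reaction energies; lower means further towards the negative; at 1.0 kcal/mol or less apart, two reaction energies are too close to call.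

The methyl member's reaction energy in the gas phase amounts to -76.5 kcal/mol, the vinyl member's to -73.3 kcal/mol; the two differ by 3.2 kcal/mol, with the methyl member the lower.

The methyl member has a reaction energy of -78.1 kcal/mol in a conductor-like polarizable continuum model of acetonitrile, the vinyl member one of -75.0 kcal/mol; the two differ by 3.1 kcal/mol, with the methyl member the lower.

The vinyl member's reaction energy less the methyl member's equals the energy of an exchange on paper, in which the vinyl member's reaction runs forwards and the methyl member's backwards.

The methyl member's reaction energy shifts by -1.6 kcal/mol between the gas phase and the conductor-like model of acetonitrile; the vinyl member's shifts by -1.7 kcal/mol; the difference was +3.2 kcal/mol and becomes +3.1 kcal/mol: a change of 0.1 kcal/mol.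

For this class the count runs over 420 pairs, which draw on 327 reactions: the median sizes are 1.2 kcal/mol for the shift of a reaction energy and 0.4 kcal/mol for the change of a difference; in eight pairs out of ten the change stays at 1.0 kcal/mol or less; 264 pairs can be ranked in the gas phase, and in the conductor-like model of acetonitrile the ranking is unchanged in 215, reversed in 1 and lost, as too close, in 48; this pair was itself counted.

For a pair of the class that was not counted, no correction is applied: the difference in the gas phase is taken over in the conductor-like model of acetonitrile, and eight times out of ten that misses by 1.0 kcal/mol or less; in 215 of the 264 ranked pairs the lower member stays the same; single reaction energies are shifted at least twice as much, 1.2 kcal/mol against 0.4 kcal/mol in the median; the accuracy of the continuum model is not what these counts test.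

For this pair the rule is off by 0.1 kcal/mol, a miss within the 1.0 kcal/mol that covers eight pairs in ten; and the methyl member keeps the lower reaction energy from the gas phase to the conductor-like model of acetonitrile.

How often such an estimate holds was counted on some computed cases of the class; for further cases it may hold less often.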